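The fluoro member: `C[C@H:1](F)[CH2:4][O:6][CH:8]=[O:5]>>C[C:1](F)=[CH2:4].[O:6]=[CH:8][OH:5]`. The 4-nitrophenyl member: `C[C@@H:1](c1ccc([N+](=O)[O-])cc1)[CH2:4][O:6][CH:8]=[O:5]>>C[C:1](c1ccc([N+](=O)[O-])cc1)=[CH2:4].[O:6]=[CH:8][OH:5]`.

Read from left to right, both reactions drawn here are of one class: each is an ester pyrolysis (syn elimination of an acid from a carboxylic or carbonic ester).

Both reactants share one frame: a three-carbon chain that ends in a formate ester. The methylene carbon C4 is bonded to O6, O6 to the formyl carbon C8, and C8 carries the carbonyl oxygen O5. C1, the neighbour of C4, bears a methyl group, the hydrogen H1 and the one group that differs between the members. The same bonds change in both reactions. The H1-O5 bond forms; the H1-C1 and C4-O6 bonds break. C1-C4 rises to a double bond, O6-C8 rises to a double bond, and C8-O5 drops to a single bond. At the transition state the reacting atoms H1, C1, C4, O6, C8 and O5 form a ring of six atoms. The changed group stands directly on a reacting atom: C1, whose bond to H1 breaks and which becomes one end of the new double bond. In the fluoro member this group is a fluorine atom. In the 4-nitrophenyl member it is a benzene ring bonded to C1 through one ring carbon, with a nitro group on the ring carbon opposite. The bond from C1 to this group stays intact in each reaction. Each reaction gives formic acid, built from O6, C8, O5 and H1. The second product is a propene with the changed group on C1: fluorine in the fluoro member, the 4-nitrophenyl group in the 4-nitrophenyl member.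

Each structure is the one optimised in the gas phase, with the solvent model added by a single-point calculation; a gap is called only where it is larger than 1.0 kcal/mol; the barriers are given in electronic energy, all of them at B3LYP-D3(BJ)/def2-SVP; both members' barriers are counted from the reactant at its lowest located minimum. In the gas phase, the fluoro member has a barrier of 53.8 kcal/mol and the 4-nitrophenyl member one of 45.9 kcal/mol: the 4-nitrophenyl member has the lower barrier, by 7.9 kcal/mol. The barriers in a conductor-like polarizable continuum model of toluene are 53.7 kcal/mol for the fluoro member and 45.9 kcal/mol for the 4-nitrophenyl member; between the two lies a gap of 7.8 kcal/mol, the 4-nitrophenyl member being the lower. The fluoro member's barrier moves by -0.1 kcal/mol from the gas phase to the conductor-like model of toluene, the 4-nitrophenyl member's by 0.0 kcal/mol; with its sign, as the 4-nitrophenyl member's barrier less the fluoro member's, the gap reads -7.9 kcal/mol and then -7.8 kcal/mol: a move of 0.1 kcal/mol. With 195 pairs of 216 reactions of this class counted, the median size of a barrier's move is 0.4 kcal/mol, that of a gap's move 0.4 kcal/mol; 0.8 kcal/mol or less is the move of eight gaps in ten; 136 of the pairs have a gap that is called in the gas phase: in the conductor-like model of toluene the order is kept in 130 of these, turned round in none and too close to call in 6; this pair is one of those counted. Turning to a further pair of the class, the gap in the gas phase carries over to the conductor-like model of toluene as it is, within 0.8 kcal/mol in eight cases of ten; a single barrier moves no further here than a gap: 0.4 kcal/mol in the median against 0.4 kcal/mol; these numbers leave aside how near the continuum model comes to the truth. For this pair the gap's move is 0.1 kcal/mol: within the 0.8 kcal/mol that covers eight cases of ten; and the order stands: the lower barrier is the 4-nitrophenyl member's in the gas phase and in the conductor-like model of toluene.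

How often such an estimate holds was counted on some computed cases of the class; for further cases it may hold less often.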